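In `[BH3-:1][NH3+:7].CCC[N:4]=[CH2:5]>>[BH2:1][NH2:7].CCC[NH:4][CH3:5]`, the bonds to be made are H7-N4 and H1-C5; the bonds to be broken are H7-N7 and B1-H1. As drawn, from left to right, this step is a transfer of two hydrogens from an amine borane to an imine.

Where do the two hydrogens start? The amine borane `[BH3-:1][NH3+:7]` has B1 joined to N7, and each of these atoms bears three hydrogens. B1 carries the formal negative charge, N7 the formal positive one. H1 stands on B1, H7 on N7.

Where do they end up? The imine `[CH2:5]=[N:4]CCC` has a methylene end, C5, double-bonded to N4, and N4 bears a propyl chain. H1 goes to C5, H7 goes to N4, and C5-N4 drops to a single bond.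

What is new in the products? In `CCC[NH:4][CH3:5]`, N4 now bears a hydrogen and C5 is a methyl group. `[BH2:1][NH2:7]` has two hydrogens on each of B1 and N7, and no formal charges.

Counted from the separated molecules: electronic energies, gas phase, geometries from B3LYP-D3(BJ)/def2-SVP throughout. 8.8 kcal/mol at B3LYP/def2-SVP, 4.2 kcal/mol at B3LYP-D3(BJ)/def2-SVP: this step's barrier moves by -4.6 kcal/mol between the two. Of its class 73 steps are computed alike: for them that move has a median of -7.4 kcal/mol, and eight of ten lie between -8.2 kcal/mol and -6.1 kcal/mol: this step lies over the upper end of that span. The barrier at B3LYP-D3(BJ)/def2-SVP of a next step computed alike is estimated by its barrier at B3LYP/def2-SVP with the class's median added, give or take 1.3 kcal/mol: eight of ten or more of the counted steps lay inside. This step's own barriers, 8.8 kcal/mol at B3LYP/def2-SVP and 4.2 kcal/mol at B3LYP-D3(BJ)/def2-SVP, differ by 4.6 kcal/mol; adding the median gives 1.4 kcal/mol and leaves 2.8 kcal/mol: outside the allowance. None of the 73 steps counted is this step. B3LYP-D3(BJ)/def2-SVP puts this step's barrier too low: on the same geometries ωB97M-V/def2-TZVP gives 12.0 kcal/mol.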